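In `CN(C)C(=O)[C@@H:9](C)[CH2:7][O:1][CH:2]=[O:3]>>CN(C)C(=O)[C:9](C)=[CH2:7].[O:1]=[CH:2][OH:3]`, H9-O3 has to form, while H9-C9 and C7-O1 have to break. The step drawn here, read from left to right, is an ester pyrolysis (syn elimination of an acid from a carboxylic or carbonic ester).

What is the starting molecule? It is a formate ester whose alcohol part carries a dimethylamide group. O1 is the ester oxygen: it joins the methylene carbon C7 to the formyl carbon C2. C2 bears one hydrogen and a double bond to O3, the carbonyl oxygen.

What stands on C9? Four different groups: the methylene carbon C7, a methyl group, the carbonyl carbon of the dimethylamide group, and H9, its one hydrogen. C9 is a stereocentre as drawn, and H9 is the hydrogen that leaves it. No bond of the methyl group or of the dimethylamide group changes.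

Where does H9 go? It goes to O3, which bears no hydrogen in the reactant. At the saddle point the reacting atoms form a ring of six atoms: H9, C9, C7, O1, C2 and O3.

What becomes of the bonds between the heavy atoms? C9-C7 rises to a double bond. O1-C2 rises to a double bond, and C2-O3 drops to a single bond.

What leaves the step? Two molecules, where the reactant was one. Formic acid has O1 as its carbonyl oxygen and O3 as its hydroxyl oxygen, with H9 attached. The other molecule is an unsaturated amide: C7 is now a methylene end, and C9 bears no hydrogen and is a stereocentre no longer.

Gas phase, electronic energies, barriers from the reactant at its lowest located minimum; the geometries come from B3LYP-D3(BJ)/def2-SVP. 48.8 kcal/mol at B3LYP-D3(BJ)/def2-SVP, 47.7 kcal/mol at B3LYP-D3(BJ)/def2-TZVP: this step's barrier moves by -1.1 kcal/mol between the two. The 151 steps of its class computed alike show -1.1 kcal/mol in the median for that change, eight of ten between -1.7 kcal/mol and 0.0 kcal/mol: this step lies inside that span. What to allow for on a next step of this class computed alike: 1.1 kcal/mol around the barrier at B3LYP-D3(BJ)/def2-SVP with the class's median added, as in eight of ten or more of these steps. For this step the sum is 47.7 kcal/mol and the barrier at B3LYP-D3(BJ)/def2-TZVP 47.7 kcal/mol: 0.0 kcal/mol apart, within the allowance; with nothing added the two barriers lie 1.1 kcal/mol apart; this step is one of the 151 steps counted.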